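`C[O:5][CH:1](O)[N:6](C)[CH2:4]C`

Bonds C4-O5, C4-N6 and C1-O5 are the ones to be made and broken in `C[O:5][CH:1](O)[N:6](C)[CH2:4]C>>C/[N:6]=[CH:1]\O.C[O:5][CH2:4]C`. Steps of two public data sets, computed anew, with the same pattern of forming, breaking and order-changing bonds between the same elements make up its class.

What do you have on the left? One molecule, and you start reading it at C1. That carbon carries four groups: one hydrogen, a hydroxyl group, a methoxy group attached through O5, and the amine nitrogen N6. Two oxygens and a nitrogen on one carbon, then. What about N6? It is a tertiary amine nitrogen, bonded to C1, to a methyl group and to C4. And C4? It is the methylene end of an ethyl group, carrying two hydrogens and the methyl carbon of that group. O5 has two neighbours, C1 and its own methyl carbon.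

Now read the two sides against each other. On the left the ethyl group stands on N6, and on the right it stands on O5. Which bonds does that take? C4-N6 breaks, C1-O5 breaks, C4-O5 forms, and C1-N6 rises to a double bond. What comes out? You get two molecules: ethyl methyl ether, with its new bond at C4, and an imidic acid, whose C1 keeps its hydrogen and hydroxyl group and whose N6 keeps its methyl group beside the new double bond.

Where do the reacting atoms stand at the saddle point? They form a ring of four atoms, running from C1 to O5 to C4 to N6 and back to C1, and each side of that ring is one of the four bonds that change.

Geometries from B3LYP-D3(BJ)/def2-SVP; on them electronic energies in the gas phase, barriers from the minimum at the reactant end of the path. -0.6 kcal/mol: by so much this step's barrier moves from B3LYP/def2-SVP, 89.8 kcal/mol, to B3LYP-D3(BJ)/def2-SVP, 89.2 kcal/mol. Over 143 steps of the class, computed alike, that change has a median of -0.3 kcal/mol; its middle eight tenths run from -1.0 kcal/mol to +0.3 kcal/mol: this step lies inside that span. The class's median move, -0.3 kcal/mol, is small: what counts on a next step of this class computed alike is the allowance: the barrier at B3LYP/def2-SVP with the median added came within 0.7 kcal/mol of the barrier at B3LYP-D3(BJ)/def2-SVP in eight of ten or more of these steps. For this step too the sum came within the allowance: 89.5 kcal/mol, 0.3 kcal/mol from its barrier at B3LYP-D3(BJ)/def2-SVP; with nothing added the two barriers lie 0.6 kcal/mol apart; this step is one of the 143 steps counted.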